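Here is the problem as it is set. We have the step `[H]/[N:3]=[C:8](\N)O[CH2:2][N:4]=O>>N[C:8]1([NH:3][N:4]=O)O[CH2:2]1`, one molecule on each side, and we are asked how high the barrier is and what the reaction energy comes to. On the convention: the level is B3LYP-D3/TZVP in the gas phase and the energies are given in electronic energy, unless something else is named; a barrier is counted from the reactant as the data set optimised it on its own. The energies are the RGD1 data set's own, at B3LYP-D3/TZVP; the set assigned the saddle point to this reaction with a trained classifier and reports no path followed from it at a DFT level; bond orders and charges are ours, at B3LYP-D3(BJ)/def2-SVP on the data set's geometries.

Let us read the structures. In the reactant, C8 carries an amino group, an imine nitrogen N3 with its hydrogen, and an oxygen that is bonded to the methylene carbon C2. C2 in turn holds the nitroso nitrogen N4. In the product, C8 and C2 sit with that same oxygen in a three-membered ring, and N3 is now a singly bonded nitrogen that carries the nitroso group. So C2-N4 breaks, N4-N3 forms, C2-C8 forms, and C8-N3 drops to a single bond. The four reacting atoms C2, C8, N3 and N4 make up a ring of four at the saddle point.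

How high should we set the barrier before we look? The forecaster reasoned that the conjugation around C8 would be given up as that carbon turns tetrahedral. It thought that the small ring of the product would already cost energy at the saddle point. It argued that the bond from carbon to the nitroso nitrogen should resist cleavage, and, mistakenly, that the methylene carbon would have no substituent to carry the character developing on it; that carbon in fact bears an oxygen, which can stabilise radical or cationic character. The forecaster judged that the amino group might help the new carbon-carbon bond somewhat, and it held that the nitroso nitrogen could take up the lone pair of the imine nitrogen. From all this one would expect a high barrier, though the forecaster put a ceiling on it.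

For this case the calculation gives a barrier of 63.0 kcal/mol in electronic energy at B3LYP-D3/TZVP in the gas phase (above the reactant as the data set optimised it on its own). On that figure, the blind forecast of 46.0 kcal/mol for the barrier in electronic energy at B3LYP-D3/TZVP in the gas phase (above the reactant as the data set optimised it on its own) came out 17.0 kcal/mol too low.

Next question: what do the two bonds at C2 look like at the saddle point? The forecaster expected the breaking bond and the forming carbon-carbon bond to stand at one and the same stretched distance.

The saddle point of the calculation shows lengths of 1.82 Å for C2-C8 and 1.90 Å for N4-N3 and 2.34 Å for C2-N4 at the transition state. For the forming bond, the forecast of 2.05 Å for C2-C8 came out 0.23 Å too long. For the breaking bond, the forecast of 2.05 Å for C2-N4 came out 0.29 Å too short.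

How far has each bond come? A word on terms: by bond order is meant the Wiberg bond order in the IAO basis, by charge the IAO charge, at B3LYP-D3(BJ)/def2-SVP on the data set's geometries. On the bond that breaks, C2-N4 has made 69% of its change in bond order at the transition state. On the two that form, C2-C8 has made 46% of its change in bond order, and N4-N3 has made 42% of its change in bond order. Between breaking and forming, C2-N4 is further along than C2-C8 at the transition state. The old imine bond appears as C8-N3 with a bond order of 1.22 at the transition state. On where the saddle point lies between the two sides, the transition state is central.

That leaves the balance of the two sides. The calculation gives a reaction energy of 21.1 kcal/mol in electronic energy at B3LYP-D3/TZVP in the gas phase (between the molecules of the two sides, each as the data set optimised it on its own). For the way back from the three-membered ring it gives a reverse barrier of 41.8 kcal/mol in electronic energy at B3LYP-D3/TZVP in the gas phase (above the product as the data set optimised it on its own).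

The answer: a barrier of 63.0 kcal/mol in electronic energy at B3LYP-D3/TZVP in the gas phase (above the reactant as the data set optimised it on its own); a reaction energy of 21.1 kcal/mol in electronic energy at B3LYP-D3/TZVP in the gas phase (between the molecules of the two sides, each as the data set optimised it on its own).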